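At the top of the climb, how much of each new ring bond really exists? Here is the step as drawn: `O=[C:1]=[C:6](F)F.COC(C)(C)[C:5]#[CH:2]>>COC(C)(C)[C:5]1=[CH:2][C:1](=O)[C:6]1(F)F`. The step drawn here, read from left to right, is a [2+2] cycloaddition of a ketene with an alkyne to a cyclobutenone. Partner A is `O=[C:1]=[C:6](F)F`, which bears C1 and C6, and partner B is `[CH:2]#[C:5]C(C)(C)OC`, which bears C2 and C5.

Reading this as a synthetic chemist, I start with the atoms. C1 carries the oxygen and is doubly bonded to C6, which carries two fluorine atoms. C2 is the alkyne end with its hydrogen. C5 is the other alkyne carbon, and it carries a carbon with two methyl groups and a methoxy group. Two bonds form, C6-C5 and C1-C2. C6-C1 drops to a single bond, and the triple bond C2-C5 appears as a double bond in the product, which is a four-membered ring. So the questions are plain. Do the new bonds grow at one pace, or does one of them run ahead? Which partner gives electrons? What does it cost to bend each partner into shape?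

Now the saddle point, where lengths and bond orders are needed; the bond orders are of Wiberg's kind, in the IAO basis and the charges are IAO charges, at B3LYP-D3(BJ)/def2-SVP. The optimised structure has lengths of 2.86 Å for C6-C5 and 1.97 Å for C1-C2 at the transition state. Which new bond has come further? The same structure carries a C1-C2 bond order of 0.35 and a C6-C5 bond order of 0.07. The bonds already present in the partners show a C6-C1 bond order of 1.50 and a C2-C5 bond order of 2.50. In terms of progress, C1-C2 stands at 33% of its change in bond order, while C6-C5 stands at 7% of its change in bond order. Along the path C6-C5 lags behind C1-C2. Where between the two ends does this point lie? On average the two forming bonds stand at 20% of their change in bond order at the transition state, and this is an early transition state. The path runs in two stages through a single transition state, with no minimum between them.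

Next come the energies: here the level is ωB97M-V/def2-TZVP//B3LYP-D3(BJ)/def2-SVP in the gas phase, energies are told in electronic energy and a barrier is measured from the separated molecules, save where something else is named. Which way do the electrons go? Comparing the frontier orbitals, the gap from the HOMO of partner A to the LUMO of partner B at B3LYP-D3(BJ)/def2-SVP, 7.4 eV, is larger than the gap from the HOMO of partner B to the LUMO of partner A at B3LYP-D3(BJ)/def2-SVP, 4.4 eV. At the saddle point, partner B has given up 0.23 e of charge at the transition state.

What about the bending? The electronic distortion energy of partner B at B3LYP-D3(BJ)/def2-SVP in the gas phase, 3.1 kcal/mol, is smaller than that of partner A, 13.7 kcal/mol. Set against that cost is an electronic interaction energy of -16.8 kcal/mol between the two distorted partners at the transition state at B3LYP-D3(BJ)/def2-SVP in the gas phase.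

How high is the climb, then? The calculation gives a 5.5 kcal/mol barrier at ωB97M-V/def2-TZVP//B3LYP-D3(BJ)/def2-SVP in the gas phase, in electronic energy, above the separated molecules. Where does the step end? The ring product lies at a -75.2 kcal/mol reaction energy at ωB97M-V/def2-TZVP//B3LYP-D3(BJ)/def2-SVP in the gas phase, in electronic energy, between the separate, relaxed molecules of the two sides.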